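Starting with what sits at the reacting atoms: `[N-:4]=[N+:7]=[O:9].Fc1ccc(C[C:6]#[CH:2])cc1>>Fc1ccc(C[c:6]2[n:4][n:7][o:9][cH:2]2)cc1`. C2 is the terminal carbon of the alkyne and carries one hydrogen. C6, the inner alkyne carbon, carries a methylene group, and that methylene links it to a benzene ring with fluorine at the para position. As drawn, from left to right, this step is a 1,3-dipolar cycloaddition of nitrous oxide to an alkyne. Nitrous oxide is the three-atom chain N4, N7, O9: N4 at one end bears the formal negative charge, N7 in the middle bears the formal positive charge, and O9 stands at the other end, with N7-N4 and O9-N7 both drawn as double bonds. The two ends of this chain are the atoms that react. On the alkyne, the reacting atoms are C2 and C6, joined by the triple bond C2-C6. Two bonds form: the new bond O9-C2 joins the oxygen end to the terminal carbon, and the new bond N4-C6 joins the nitrogen end to the carbon with the methylene group. O9-N7 drops to a single bond, and C2-C6 drops from a triple to a double bond and is a ring bond of the product. What is new is a five-membered ring: C2 now bears O9 and its hydrogen, C6 bears N4 and the methylene group, and both formal charges are gone. One level throughout, B3LYP-D3(BJ)/def2-SVP, geometries and harmonic frequencies included; 298.15 K, ideal gases at 1 atm each; in this class two molecules meet at the saddle point; each barrier is taken from the separated molecules. From electronic to Gibbs free energy a barrier adds three changes: zero-point energy, thermal enthalpy, and entropy times minus the temperature. The electronic barrier of this step, 22.9 kcal/mol, becomes 33.8 kcal/mol in free energy: the correction amounts to +10.9 kcal/mol. Two molecules become one unit at the saddle point, so free motion turns into vibration: the entropy term alone comes to +10.9 kcal/mol. A median correction of +11.0 kcal/mol comes from 119 counted steps of the class; the range +10.5 kcal/mol to +12.3 kcal/mol covers four of five; the step told here lies inside that range. On a further step of the class add 11.0 kcal/mol to the electronic barrier and keep a margin of 1.3 kcal/mol: that held in at least four of five counted steps. This step's own sum, 33.9 kcal/mol, misses the computed 33.8 kcal/mol by 0.1 kcal/mol: inside the margin.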